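`O=[S:3]1(=O)[CH2:4][CH:5]=[C:9](C2CC2)[C@H:7]1c1ccccc1`

A: Both reactants are five-membered rings of S3, C4, C5, C9 and C7, with two oxygens on S3, a phenyl group on C7 and a double bond between C5 and C9. The cyclopropyl member is `O=[S:3]1(=O)[CH2:4][CH:5]=[C:9](C2CC2)[C@H:7]1c1ccccc1` and the oxazol-2-yl member is `O=S1(=O)CC=C(c2ncco2)[C@H]1c1ccccc1`.

B: And the one change between them?

A: The group on C9. That carbon is bonded to C5 and C7, and the varied group is its third substituent.

B: What has to happen to those atoms?

A: For the cyclopropyl member the step is `O=[S:3]1(=O)[CH2:4][CH:5]=[C:9](C2CC2)[C@H:7]1c1ccccc1>>O=[S:3]=O.c1ccc(/[CH:7]=[C:9](\C2CC2)[CH:5]=[CH2:4])cc1`, and the oxazol-2-yl member has the same labels. C4-S3 and C7-S3 break, and sulfur dioxide leaves. C4-C5 rises to a double bond, C9-C7 rises to a double bond, and C5-C9 drops to a single bond. The group therefore stands on a carbon that keeps all its neighbours, next to C7, which loses its bond to S3.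

B: What would one expect from the structures alone?

A: The forecaster pictured electron density being redistributed across C4, C5, C9 and C7 at the transition state. It expected the oxazol-2-yl ring to accept and delocalize that density better than a saturated group would. It thought the cyclopropyl group would offer only a weaker interaction through its bent ring bonds. The forecaster concluded that the oxazol-2-yl member would have the lower barrier. It also guessed a size for that gap.

B: Energies are given in electronic energy at ωB97M-V/def2-TZVP//B3LYP-D3(BJ)/def2-SVP in the gas phase, unless something else is named, and a barrier is counted from the reactant at its lowest located minimum. On the direction of the effect, the blind forecast that the oxazol-2-yl member would have the lower barrier does not hold: the barrier in electronic energy above the reactant at its lowest located minimum at ωB97M-V/def2-TZVP//B3LYP-D3(BJ)/def2-SVP in the gas phase for the cyclopropyl member, 30.7 kcal/mol, is lower than that for the oxazol-2-yl member, 32.2 kcal/mol. The blind forecast of 1.5 kcal/mol for the gap by which the oxazol-2-yl member would lie below the other, both barriers taken in electronic energy above the reactant at its lowest located minimum at ωB97M-V/def2-TZVP//B3LYP-D3(BJ)/def2-SVP in the gas phase, came out 3.0 kcal/mol too large.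

A: In the calculation, the barrier in electronic energy above the reactant at its lowest located minimum at ωB97M-V/def2-TZVP//B3LYP-D3(BJ)/def2-SVP in the gas phase of the cyclopropyl member lies 1.5 kcal/mol below that of the oxazol-2-yl member.

B: Now the transition states. How far have C4-S3 and C7-S3 come in each member, and how evenly do they change?

A: The bond orders are of Wiberg's kind, in the IAO basis, at B3LYP-D3(BJ)/def2-SVP. For these two bonds, the two members are about the same in the mean share of their change in bond order that the two breaking bonds have made, the share of its change in bond order that C4-S3 has made, the share of its change in bond order that C7-S3 has made and the synchronicity, all at the transition state.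

B: Where does the saddle point sit on the path?

A: On that question, the transition state is central in both members.

B: And where does the step end?

A: With sulfur dioxide and the open diene as separate molecules, the reaction energy in electronic energy between the separate, relaxed molecules of the two sides at ωB97M-V/def2-TZVP//B3LYP-D3(BJ)/def2-SVP in the gas phase for the oxazol-2-yl member, 18.5 kcal/mol, and that for the cyclopropyl member, 17.6 kcal/mol, are about the same.

B: What do the barriers look like at the level used for the geometries?

A: The barrier in electronic energy above the reactant at its lowest located minimum at B3LYP-D3(BJ)/def2-SVP in the gas phase for the oxazol-2-yl member, 18.3 kcal/mol, is higher than that for the cyclopropyl member, 16.9 kcal/mol.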